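Which bonds change when this compound gives off its nitrogen?

Start with the groups that sit on the reacting atoms in the drawing: `COc1ccccc1C[CH2:7][C:4](=O)[CH:8]=[N+:6]=[N-:2]>>COc1ccccc1C[CH2:7][CH:8]=[C:4]=O.[N:6]#[N:2]`. As drawn, from left to right, this step is a Wolff rearrangement. On the left, C4 is a carbonyl carbon, doubly bonded to its oxygen and singly bonded to two carbon neighbours, C7 and C8. C7 is a methylene carbon, and its chain runs through one further methylene to a benzene ring that carries a methoxy group on the adjacent ring carbon. C8 bears one hydrogen and the diazo group: C8 is doubly bonded to N6, and N6 is doubly bonded to the terminal N2, with a formal positive charge on N6 and a formal negative charge on N2.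

Now read across to the right. The C8-N6 bond breaks, and N6 and N2 leave as a molecule of nitrogen, in which N6-N2 rises to a triple bond. The C7-C4 bond breaks as well, and the C7-C8 bond forms: C7 passes from C4 to C8, taking its chain along. C4-C8 rises to a double bond. The two products carry no formal charges. In the larger product, C4 stands between two double bonds, one to C8 and one to oxygen.

All barriers rest on electronic energies from B3LYP-D3(BJ)/def2-SVP; every barrier is taken from the reactant at its lowest located minimum; nothing was optimised in a solvent model: the gas-phase geometries are kept, and the energy in such a model is computed on them as they are. The barrier of this step is 43.8 kcal/mol in a conductor-like polarizable continuum model of acetonitrile, 44.1 kcal/mol in the SMD (solvation model based on density) continuum model of acetonitrile: the change of model shifts the barrier by +0.3 kcal/mol. In the class as counted, 110 steps, the shifts centre on a median of +0.6 kcal/mol, with eight of ten inside +0.3 kcal/mol to +0.8 kcal/mol; this step is one of the counted; it lies at the lower edge of that span. Where a further step of this class comes in, to get the barrier in the SMD model of acetonitrile, add 0.6 kcal/mol to the one in the conductor-like model of acetonitrile, the margin being 0.3 kcal/mol (so far does the span reach from its median); the margin takes up the spread of the shift: how near a continuum model comes to a real solvent is another matter. Taking this step as the case, 43.8 kcal/mol plus 0.6 kcal/mol is 44.4 kcal/mol; in the SMD model of acetonitrile the calculation finds 44.1 kcal/mol, so that 0.3 kcal/mol lies between the two, inside the margin; the barrier in the conductor-like model of acetonitrile, left as it is, lies just as far from the value computed in the SMD model of acetonitrile, 0.3 kcal/mol. On the same geometries the more reliable ωB97M-V/def2-TZVP puts this step's gas-phase barrier 8.8 kcal/mol lower than B3LYP-D3(BJ)/def2-SVP does.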